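The isopropyl member: `C[c:11]1[n:8][cH:2][cH:10][n:4][n:1]1.CC(C)[C:3](C)=[CH2:9]>>CC(C)[C@:3]1(C)[C@H:10]2[CH:2]=[N:8][C@:11](C)([N:1]=[N:4]2)[CH2:9]1`

The methyl member: `C[c:11]1[n:8][cH:2][cH:10][n:4][n:1]1.C[C:3](C)=[CH2:9]>>C[C@:11]12[N:8]=[CH:2][C@H:10]([N:4]=[N:1]1)[C:3](C)(C)[CH2:9]2`

One class holds both reactions shown: taken from left to right as drawn, either one is a Diels-Alder reaction of an azine with an alkene or allene.

Both the isopropyl member and the methyl member start from the same ring partner: a six-membered ring of three nitrogens, N1, N4 and N8, and three carbons, C2, C10 and C11, with a methyl group on C11. The second molecule on the left-hand side is an alkene in each case, with a methylene end, C9, doubly bonded to C3. In the isopropyl member, C3 carries a methyl group and an isopropyl group; in the methyl member, it carries a methyl group and a second methyl group.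

The right-hand side is one molecule in each case, a bicycle with C11 and C10 as bridgeheads, joined by three two-atom bridges: N1-N4, N8-C2 and C9-C3. Two new carbon-carbon bonds appear there, C11-C9 and C10-C3. C9-C3 drops to a single bond. N1-N4 and N8-C2 each rise to a double bond, while C11-N1, C11-N8, N4-C10 and C2-C10 each drop to a single bond.

The one group changed from member to member stands on C3, an atom whose bonds change. On the left-hand side it is on the alkene carbon; on the right-hand side it is on that same carbon, now a bridge atom bonded to C9 and to the bridgehead C10.

Right-hand side less left-hand side, taken between the separate, relaxed molecules of the two sides: that is either member's reaction energy; only the kind of energy changes; level and medium stay B3LYP-D3(BJ)/def2-SVP and the gas phase; lower means more negative or less positive, and a lower member is named only where the two differ by more than 1.0 kcal/mol; the structures of reactants and products were optimised once, at B3LYP-D3(BJ)/def2-SVP, and their harmonic frequencies come from that level too; in the free energies the temperature is 298.15 K and each molecule is an ideal gas at 1 atm; both reactions join two molecules into one; the entropy lost with the free motion of two molecules enters only the free energy, with a plus sign.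

Taken in electronic energy, the reaction energy is -11.9 kcal/mol in the isopropyl member's case and -12.5 kcal/mol in the methyl member's: too close to call, the difference being 0.6 kcal/mol.

The isopropyl member's reaction energy in free energy amounts to 8.3 kcal/mol, the methyl member's to 6.3 kcal/mol; the difference comes to 2.0 kcal/mol, and the lower value belongs to the methyl member.

The methyl member's reaction energy less the isopropyl member's equals the energy of an exchange on paper, in which the methyl member's reaction runs forwards and the isopropyl member's backwards.

The isopropyl member's reaction energy shifts by +20.2 kcal/mol between electronic energy and free energy; the methyl member's shifts by +18.8 kcal/mol; the difference reads -0.6 kcal/mol in electronic energy and -2.0 kcal/mol in free energy and so changes by 1.4 kcal/mol.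

From 277 reactions of this class 319 pairs were formed and counted: signs aside, the median is 18.9 kcal/mol for a reaction energy's shift and 0.6 kcal/mol for a difference's change, and 1.1 kcal/mol bounds the change in eight pairs out of ten; for the 233 pairs that can be ranked in electronic energy, the ranking in free energy is the same in 213, reversed in none and too close to call in 20; this pair is one of the pairs counted for the class.

Looking ahead to the next pair of this class, the difference in free energy can be put equal to the one in electronic energy, a rule that is off by 1.1 kcal/mol or less eight times out of ten; the ranking is kept in 213 of 233 ranked pairs; for a single reaction energy the median shift is 18.9 kcal/mol: at least twice a difference's 0.6 kcal/mol; whether the harmonic treatment is right in itself, these counts do not say.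

Carried over unchanged, this pair's difference would be off by 1.4 kcal/mol, outside the 1.1 kcal/mol allowed; no ranking can be given in electronic energy; in free energy the methyl member is the lower.

How often such an estimate holds was counted on some computed cases of the class; for further cases it may hold less often.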